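`CO[B:3](OC)[C@H:2]1[CH:5]=[CH:9][CH:8]=[C:4]1c1ccncc1>>CO[B:3](OC)[C:4]1(c2ccncc2)[CH:2]=[CH:5][CH:9]=[CH:8]1`

`CO[B:3](OC)[C@H:2]1[CH:5]=[CH:9][CH:8]=[C:4]1C(F)F>>CO[B:3](OC)[C:4]1(C(F)F)[CH:2]=[CH:5][CH:9]=[CH:8]1`

One class holds both reactions shown: taken from left to right as drawn, either one is a [1,5]-sigmatropic shift of a boryl group around a cyclopentadiene ring.

One group separates the two structures: the substituent on C4 is a 4-pyridyl group in the 4-pyridyl member and a difluoromethyl group in the difluoromethyl member. The left-hand side of each reaction is a five-membered carbon ring carrying a boron atom with two methoxy groups. In the ring, C2 is the saturated carbon: it holds one hydrogen and B3, and it is bonded to C4 and C5. The ring's two double bonds are C4-C8 and C9-C5. The right-hand side of each reaction has B3 on C4, which makes that carbon the saturated one. For both members the new bond is B3-C4, and B3-C2 is lost. In the ring, C2-C5 and C8-C9 each rise to a double bond, while C4-C8 and C9-C5 each drop to a single bond. The changed group sits directly on C4, an atom whose bonds change, on both sides of the reaction. On the left-hand side it is the one substituent on C4, and the neighbouring ring carbon C2 holds the boron. On the right-hand side C4 carries both the changed group and B3, and C2 has its hydrogen and a double bond to C5.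

Two reaction energies within 1.0 kcal/mol of each other are too close to call; otherwise the more negative one is named as the lower; the four reaction energies are electronic energies, computed for the gas phase; structures are not part of the comparison: reactants and products are those optimised at B3LYP-D3(BJ)/def2-SVP for both levels; right-hand side less left-hand side, taken between the reactant and the product, each at its lowest located minimum: that is either member's reaction energy.

Taken at M06-2X/def2-TZVP, the reaction energy is 9.4 kcal/mol in the 4-pyridyl member's case and 3.1 kcal/mol in the difluoromethyl member's, so that the difluoromethyl member lies 6.3 kcal/mol lower.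

At ωB97M-V/def2-TZVP, 8.4 kcal/mol is computed as the reaction energy of the 4-pyridyl member, 3.1 kcal/mol as that of the difluoromethyl member; the two differ by 5.3 kcal/mol, with the difluoromethyl member the lower.

On paper, the difluoromethyl member's reaction forwards and the 4-pyridyl member's backwards add up to an exchange, whose energy is the difluoromethyl member's reaction energy less the 4-pyridyl member's.

From M06-2X/def2-TZVP to ωB97M-V/def2-TZVP, -1.0 kcal/mol is the shift of the 4-pyridyl member's reaction energy and 0.0 kcal/mol that of the difluoromethyl member's: the difference goes from -6.3 kcal/mol to -5.3 kcal/mol, a change of 1.0 kcal/mol.

In this class, where 71 pairs of 53 reactions are counted, a reaction energy shifts by 0.1 kcal/mol in the median, a difference by 0.2 kcal/mol (sizes only); eight in ten differences change by 0.3 kcal/mol at most; a lower member is named at M06-2X/def2-TZVP in 40 pairs; at ωB97M-V/def2-TZVP that member stays lower in 31, gives way in none, and the call is too close in 9; this pair is part of that count.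

For one more pair from the class, the difference at M06-2X/def2-TZVP serves as the estimate at ωB97M-V/def2-TZVP, to within 0.3 kcal/mol eight times out of ten; in 31 of the 40 ranked pairs the lower member stays the same; for a single reaction energy the median shift, 0.1 kcal/mol, is not above the 0.2 kcal/mol by which a difference changes; whether either level is right in itself, these counts do not say.

Carried over unchanged, this pair's difference would be off by 1.0 kcal/mol, outside the 0.3 kcal/mol allowed; the ranking is the same both times: the difluoromethyl member lies lower at M06-2X/def2-TZVP and at ωB97M-V/def2-TZVP.

How often such an estimate holds was counted on some computed cases of the class; for further cases it may hold less often.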